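A: On the left of `O=[C:1]1[CH2:4][C@H:8](c2ccc(Br)cc2)[O:2]1>>O=[C:1]=[O:2].Brc1ccc([CH:8]=[CH2:4])cc1`, C8 carries a hydrogen and a bromophenyl ring and is bonded to the ring oxygen O2. Its other ring neighbour is C4, a methylene, and C4 is bonded to C1, the carbonyl carbon, which also bears O2 and the exocyclic oxygen.

B: And the ring those atoms make?

A: Four atoms: C1, C4, C8 and O2. The molecule is a beta-lactone with an aryl group on the carbon next to the ring oxygen.

B: Where does the bromine stand?

A: On the phenyl ring, para to the attachment at C8. C4 has no substituent besides its two hydrogens, and C1 has no hydrogen at all.

B: What leaves, and what stays behind?

A: C1 leaves with both its oxygens, as carbon dioxide. C4 and C8 stay on the aryl ring, as the vinyl group of the bromostyrene.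

B: Which bonds have to change for that?

A: Two bonds break, both in the ring: C4-C1 breaks and C8-O2 breaks. C4-C8 rises to a double bond, and O2-C1 rises to a double bond, so C1 ends up with two double bonds to oxygen.

B: Does anything join two atoms that were apart in the lactone?

A: No. All four ring bonds change, and each of them is already there as drawn.

B: And the stereocentre at C8?

A: C8 has a defined configuration in the lactone. In the product it is an alkene carbon with one hydrogen, so the stereocentre is gone, while C4 keeps its two hydrogens.

B: How high is this step, then?

A: No structure was relaxed in a solvent: each number there rests on single points at the gas-phase geometries and is set against the gas phase; energies are electronic, at B3LYP-D3(BJ)/def2-SVP, the barrier counted from the minimum at the reactant end of the path; 0.5 kcal/mol or less counts as about the same. The calculation finds a barrier of 32.0 kcal/mol in the gas phase for the loss of carbon dioxide from the lactone.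

B: The product side holds carbon dioxide and the bromostyrene.

A: With the conductor-like model, acetonitrile lowers the barrier by 5.8 kcal/mol; toluene lowers it by 3.0 kcal/mol.

B: With SMD, acetonitrile lowers the barrier by 4.9 kcal/mol; toluene lowers it by 2.3 kcal/mol.

A: For acetonitrile SMD leaves the barrier 0.9 kcal/mol above the conductor-like model's, the larger of the two gaps between the models.

B: By charge is meant the IAO charge.

A: The labelled atoms are the ring atoms C1, C4, C8 and O2 as drawn: C4-C1 breaks and C8-O2 breaks, C4-C8 rises to a double bond, and O2-C1 rises to a double bond.

B: At the transition state the labelled atoms bear 0.22 e more charge, signs aside, than at the reactant end of the path.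

A: Of every 100 steps computed alike whose labelled atoms bear over 0.10 e more charge, signs aside, at the transition state, acetonitrile in the conductor-like model lowers the barrier in 64, leaves it about the same in 21 and raises it in 15: this step is one of the 64 with the lower barrier; in SMD acetonitrile lowers this step's barrier. B3LYP-D3(BJ)/def2-SVP puts this step's gas-phase barrier too low: on the same geometries ωB97M-V/def2-TZVP gives 39.2 kcal/mol.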